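`N#Cc1cccc([N:6]=[N+:2]=[N-:5])c1.C[C:4](C)=[CH:8][N+](=O)[O-]`

Two bonds have to be made here, N6-C4 and N5-C8, and the drawing breaks none outright. C4-C8 and N6-N2 each drop to a single bond. The reaction as drawn is `N#Cc1cccc([N:6]=[N+:2]=[N-:5])c1.C[C:4](C)=[CH:8][N+](=O)[O-]>>C[C:4]1(C)[N:6](c2cccc(C#N)c2)[N:2]=[N:5][C@@H:8]1[N+](=O)[O-]`.

On the left stands an aryl azide. Its three nitrogens N6, N2 and N5 run in a chain, N6 is bonded to the benzene ring, and N5 is the free end of the chain. The same benzene ring carries a cyano group, meta to the azide. The partner is a small alkene: C4 carries two methyl groups, and C8 carries one hydrogen and the nitro group. So the nitrogen bearing the aryl ring, N6, has to bond to the carbon with the two methyl groups, and the free end, N5, to the carbon with the nitro group. On the right, the product holds a five-membered ring of three nitrogens and two carbons. The cyano group and the methyl groups stay where they are, and the nitro group stays on C8. The drawing alone leaves the height of the climb open.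

The step drawn here, read from left to right, is a 1,3-dipolar cycloaddition of an azide to an alkene.

For the numbers that come next, unless the sentence names something else, read every energy as electronic energy at B3LYP-D3(BJ)/def2-SVP in the gas phase and every barrier as measured from the complex of the two partners. Along the way, the bond orders are of Wiberg's kind, in the IAO basis.

The pairs to watch are N6 with C4 and N5 with C8. 1% into the stretch of the path in which the bonds change, the electronic energy at B3LYP-D3(BJ)/def2-SVP in the gas phase stands at 11.5 kcal/mol above the complex of the two partners; N6-C4 is 2.51 Å long (bond order 0.06), N5-C8 is 2.57 Å long (0.04).

Where does the transition state lie? The transition state comes at 44% of the stretch of the path in which the bonds change. The climb up to it comes out as a 22.2 kcal/mol barrier above the complex of the two partners, in electronic energy at B3LYP-D3(BJ)/def2-SVP in the gas phase. Beside that stands a 25.3 kcal/mol barrier above the complex of the two partners, in electronic energy at ωB97M-V/def2-TZVP//B3LYP-D3(BJ)/def2-SVP in the gas phase.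

How far have the new bonds come by then? At the transition state the two forming bonds stand, on average, at 37% of their change in bond order; under 40% counts as early and over 60% as late, so it is early; the per cent of the stretch measures something else, the place on the way. Which of the two has come further at that point? At the transition state, N6-C4 and N5-C8 are about equally far along.

Do N5-C8 and N6-C4 change together or one after the other? Along the path N5-C8 and N6-C4 change together. Along the path the bonds change in one stage. Bond by bond, N6-C4 reaches half of its change at 54% of the stretch of the path in which the bonds change, and N5-C8 reaches half of its change at 53% of that stretch.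

On the far side of the transition state, the atoms to look at are again N5 with C8 and N6 with C4. 77% into the stretch of the path in which the bonds change, the electronic energy at B3LYP-D3(BJ)/def2-SVP in the gas phase stands at 8.8 kcal/mol above the complex of the two partners; N6-C4 is 1.80 Å long (bond order 0.70), N5-C8 is 1.73 Å long (0.80).

At 77% of that stretch the path is not yet at its end: the energy there lies 22.7 kcal/mol above the minimum at the product end of the path. For the step overall, the calculation gives a reaction energy of -13.9 kcal/mol between the minima at the two ends of the path, in electronic energy at B3LYP-D3(BJ)/def2-SVP in the gas phase.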